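I start as I start with any scheme on a whiteboard, by reading the drawing: `c1ccc([C:1]#[N+:8][CH2-:6])cc1.O=C1OC[CH:7]=[CH:5]1>>O=C1OC[C@H:7]2[CH2:6][N:8]=[C:1](c3ccccc3)[C@@H:5]12`. On the left partner, C1 carries the phenyl ring and is triply bonded to N8, which bears the formal plus charge. N8 holds C6, a methylene end with the formal minus charge. So C1, N8 and C6 form a chain of three atoms, with the phenyl ring at one end and two hydrogens at the other. The right partner is a five-membered ring holding an ester group, with the ring oxygen and the carbonyl carbon both in the ring. C5 sits right next to the carbonyl carbon, C7 sits next to the ring methylene that carries the ring oxygen, and a double bond joins C5 to C7. Each of these two carbons has one hydrogen.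

In the drawn product, C1-C5 and C6-C7 are new bonds, C1-N8 drops to a double bond, and C5-C7 drops to a single bond. C1 keeps its phenyl ring, C6 stays a methylene between N8 and C7, and C5 stays beside the carbonyl carbon. The ester ring remains, and a second five-membered ring, this one with a nitrogen in it, now shares a bond with it. The formal charges of the left partner are gone from the drawing.

As drawn, from left to right, this step is a 1,3-dipolar cycloaddition of a nitrile ylide to an alkene.

To put numbers on that drawing, the ground rules come here: the level is B3LYP-D3(BJ)/def2-SVP in the gas phase, the energies are given in electronic energy and a barrier is counted from the complex of the two partners, unless something else is named. Also, by bond order is meant the Wiberg bond order in the IAO basis, by charge the IAO charge.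

In the calculation the bonds to watch are C1-C5 and C6-C7: at 2% of the stretch of the path in which the bonds change, the electronic energy at B3LYP-D3(BJ)/def2-SVP in the gas phase is 1.3 kcal/mol above the complex of the two partners, with C1-C5 at 2.72 Å (bond order 0.06), C6-C7 at 2.94 Å (0.08).

Where does the transition state lie on the way from the two partners to the new ring? Early or late is judged here by the bond orders: on average the two forming bonds have come 21% of their way at the transition state (early under 40%, late over 60%), which makes it early; the place on the way, in per cent of the stretch, is a second measure. On the second measure, 34% of the stretch of the path in which the bonds change lies before the transition state.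

What do C1-C5 and C6-C7 measure at that place? At 34% of the stretch of the path in which the bonds change, the electronic energy at B3LYP-D3(BJ)/def2-SVP in the gas phase is 3.8 kcal/mol above the complex of the two partners, with C1-C5 at 2.47 Å (bond order 0.19), C6-C7 at 2.45 Å (0.26).

The plain question for anyone planning this step comes next. How high does the barrier stand? The calculation arrives at a barrier that comes to 3.8 kcal/mol in electronic energy above the complex of the two partners at B3LYP-D3(BJ)/def2-SVP in the gas phase. Beside it stands a barrier that comes to 5.9 kcal/mol in electronic energy above the complex of the two partners at ωB97M-V/def2-TZVP//B3LYP-D3(BJ)/def2-SVP in the gas phase.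

The path runs in one stage.

Then I read C1-C5 and C6-C7 once more: at 75% of the stretch of the path in which the bonds change, the electronic energy at B3LYP-D3(BJ)/def2-SVP in the gas phase is 21.9 kcal/mol below the complex of the two partners, with C1-C5 at 2.08 Å (bond order 0.66), C6-C7 at 1.81 Å (0.84). At 75% of that stretch the path is not yet at its end: the energy there lies 40.6 kcal/mol above the minimum at the product end of the path. The calculation gives a reaction energy of -62.5 kcal/mol in electronic energy between the minima at the two ends of the path at B3LYP-D3(BJ)/def2-SVP in the gas phase. For steps of this kind the more reliable ωB97M-V/def2-TZVP puts the reaction energy about 8 kcal/mol lower than B3LYP-D3(BJ)/def2-SVP does, which would make it about -70 kcal/mol for this step.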